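`CC[CH:1](CC)[CH2:9][Se@:4](C)=[O:3]`

Two ethyl groups and H1 sit on C1, next to the methylene carbon C9, and C9 carries Se4, which bears a methyl group and O3 in the reaction as drawn: `CC[CH:1](CC)[CH2:9][Se@:4](C)=[O:3]>>CC[C:1](CC)=[CH2:9].C[Se:4][OH:3]`. The step drawn here, read from left to right, is a selenoxide syn elimination. The reactant `CC[CH:1](CC)[CH2:9][Se@:4](C)=[O:3]` is a selenoxide with a stereocentre at Se4, and O3 is drawn double-bonded to Se4. The reacting atoms C1, C9, Se4, O3 and H1 carry no formal charge as drawn. H1 passes from C1 to O3: the H1-C1 bond breaks and the H1-O3 bond forms. The C9-Se4 bond breaks in the same step, Se4-O3 drops to a single bond, and C1-C9 rises to a double bond. The products are the alkene `[CH2:9]=[C:1](CC)CC` and the selenenic acid `C[Se:4][OH:3]`, in which O3 bears the former H1. The barriers told here are electronic energies, all at B3LYP-D3(BJ)/def2-SVP; every barrier is taken from the reactant at its lowest located minimum; a solvent model enters by single points alone, on the geometries optimised in the gas phase. In a conductor-like polarizable continuum model of acetonitrile this step's barrier is 22.2 kcal/mol; in the SMD (solvation model based on density) continuum model of acetonitrile it is 22.1 kcal/mol, and the shift is -0.1 kcal/mol. Across the 148 steps counted in this class, the barrier shifts by a median of -0.4 kcal/mol, in eight of ten steps by -0.7 kcal/mol to -0.1 kcal/mol; this step is one of the counted; it lies at the upper edge of that span. Where a further step of this class comes in, its barrier in the conductor-like model of acetonitrile less 0.4 kcal/mol stands for the one in the SMD model of acetonitrile; the margin on that is 0.3 kcal/mol, the span's greatest distance from the median; the margin is on the shift alone, not on how true either model is; with 0.3 kcal/mol of margin on 0.4 kcal/mol, eight cases of ten share the sign of the shift, while its size runs from -0.7 kcal/mol to -0.1 kcal/mol: which way is settled, how far is not. With this step's own numbers the rule reads 22.2 kcal/mol less 0.4 kcal/mol, or 21.8 kcal/mol; the calculation in the SMD model of acetonitrile gives 22.1 kcal/mol, so that 0.3 kcal/mol lies between the two, inside the margin; the barrier in the conductor-like model of acetonitrile, left as it is, lies 0.1 kcal/mol from the value computed in the SMD model of acetonitrile: nearer than the rule's estimate. On the same geometries the more reliable ωB97M-V/def2-TZVP puts this step's gas-phase barrier 8.5 kcal/mol higher than B3LYP-D3(BJ)/def2-SVP does.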